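Look at what sits on the reacting atoms in `CCC(=O)[C@H:6]1[C:7](=O)[O:3][C:1]1=C(C)C>>CCC(=O)[CH:6]=[C:1]=C(C)C.O=[C:7]=[O:3]`: C6 carries one hydrogen and the carbonyl carbon of an ethyl ketone, and C1 carries a double bond out of the ring to a carbon with two methyl groups. The step drawn here, read from left to right, is a loss of carbon dioxide from a 4-alkylidene beta-lactone to an allene. What is the molecule on the left? It is a four-membered ring of C6, C7, O3 and C1, with C7 as the lactone carbonyl carbon, which holds a second oxygen outside the ring, and O3 as the ring oxygen, joined to C1. What stands on the right? Two separate molecules: the allene ketone `CCC(=O)[CH:6]=[C:1]=C(C)C` and carbon dioxide `O=[C:7]=[O:3]`. Which bonds are gone? C6-C7 breaks and O3-C1 breaks, and these two cuts open the ring into two fragments. Which bonds are new? No pair of atoms joined on the right was unjoined on the left. C6-C1 rises to a double bond, which gives the allene chain of C6, C1 and the dimethyl carbon. C7-O3 rises to a double bond, which gives C7 two double bonds to oxygen. And the stereocentre drawn at C6 is gone on the right.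

Only the level of the energy changes: the geometries are those of B3LYP-D3(BJ)/def2-SVP; by reaction energy is meant the difference between the separate, relaxed molecules of the two sides; the energies are electronic, in the gas phase. This step's reaction energy is -6.5 kcal/mol at B3LYP/def2-SVP and -2.3 kcal/mol at B3LYP-D3(BJ)/def2-SVP, a shift of +4.2 kcal/mol. Over 60 counted steps of this class, the shift has a median of +3.3 kcal/mol, eight of ten from +2.9 kcal/mol to +4.5 kcal/mol; among those counted, this step lies inside that span. Given a further step of the class, the reaction energy at B3LYP-D3(BJ)/def2-SVP is estimated as the one at B3LYP/def2-SVP plus 3.3 kcal/mol, usually to within 1.2 kcal/mol, that span's farthest reach from its median; the margin tells how well the one level can stand in for the other in this class, not how accurate either is. For this step the rule yields -6.5 kcal/mol plus 3.3 kcal/mol, that is -3.2 kcal/mol, where B3LYP-D3(BJ)/def2-SVP gives -2.3 kcal/mol; 0.9 kcal/mol apart, inside the margin.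

How often such an estimate holds was counted on some computed cases of the class; for further cases it may hold less often.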